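Question: how high is the barrier of the cycloaddition `C/[CH:5]=[CH:2]/[CH:3]=[CH2:8].NC(=O)[CH:1]=[CH2:6]>>C[C@H:5]1[CH:2]=[CH:3][CH2:8][C@@H:1](C(N)=O)[CH2:6]1`, and how far does the number depend on the level at which the energy is evaluated?

Two bonds have to be made, C8-C1 and C5-C6. No bond is broken outright. The diene `C/[CH:5]=[CH:2]/[CH:3]=[CH2:8]` carries a methyl group on C5 and ends in the methylene carbon C8. The alkene `NC(=O)[CH:1]=[CH2:6]` carries the carboxamide group on C1 and ends in the methylene carbon C6. The substituted carbon of the alkene thus meets the unsubstituted end of the diene, and the methylene end of the alkene meets the methyl-bearing carbon. Within the diene, C8-C3 drops to a single bond and C2-C5 drops to a single bond, while C3-C2 rises to a double bond. In the alkene, C1-C6 drops to a single bond. The product `C[C@H:5]1[CH:2]=[CH:3][CH2:8][C@@H:1](C(N)=O)[CH2:6]1` is a cyclohexene with stereocentres at C5 and C1. At the saddle point the reacting atoms form a ring of six atoms, the diene is s-cis and the approach is endo.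

The saddle point and the minima on both sides were optimised at B3LYP-D3(BJ)/def2-SVP in the gas phase, and every other level enters as a single point on those structures. As to conventions, what follows is electronic energy at B3LYP-D3(BJ)/def2-SVP in the gas phase wherever nothing else is named, with each barrier counted from the separated molecules. What does the geometry's own level give for the climb and for the energy of the whole step? For the climb the calculation finds an 11.9 kcal/mol barrier in electronic energy above the separated molecules at B3LYP-D3(BJ)/def2-SVP in the gas phase. For the whole step it finds a -43.8 kcal/mol reaction energy in electronic energy between the separate, relaxed molecules of the two sides at B3LYP-D3(BJ)/def2-SVP in the gas phase.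

What does the next basis set give with the functional kept? The single points yield a 15.7 kcal/mol barrier in electronic energy above the separated molecules at B3LYP-D3(BJ)/def2-TZVP//B3LYP-D3(BJ)/def2-SVP in the gas phase. Against the starting level, going from B3LYP-D3(BJ)/def2-SVP to B3LYP-D3(BJ)/def2-TZVP//B3LYP-D3(BJ)/def2-SVP, in electronic energy in the gas phase, raises the barrier, counted from the separated molecules, by 3.8 kcal/mol. The step as a whole comes out with a -36.5 kcal/mol reaction energy in electronic energy between the separate, relaxed molecules of the two sides at B3LYP-D3(BJ)/def2-TZVP//B3LYP-D3(BJ)/def2-SVP in the gas phase.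

Next in line is a level with another functional and that same triple-zeta basis. Here the computed values are a 12.8 kcal/mol barrier in electronic energy above the separated molecules at PBE0-D3(BJ)/def2-TZVP//B3LYP-D3(BJ)/def2-SVP in the gas phase and a -48.1 kcal/mol reaction energy in electronic energy between the separate, relaxed molecules of the two sides at PBE0-D3(BJ)/def2-TZVP//B3LYP-D3(BJ)/def2-SVP in the gas phase. As for the shift, going from B3LYP-D3(BJ)/def2-SVP to PBE0-D3(BJ)/def2-TZVP//B3LYP-D3(BJ)/def2-SVP, in electronic energy in the gas phase, moves the barrier, counted from the separated molecules, by 0.9 kcal/mol, which counts as about the same.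

One level remains, differing in both functional and basis set. On the given structures it yields an 18.0 kcal/mol barrier in electronic energy above the separated molecules at ωB97X-D/6-311+G(d,p)//B3LYP-D3(BJ)/def2-SVP in the gas phase. Its value for the whole step is a -46.4 kcal/mol reaction energy in electronic energy between the separate, relaxed molecules of the two sides at ωB97X-D/6-311+G(d,p)//B3LYP-D3(BJ)/def2-SVP in the gas phase. Set against the geometry's own level, going from B3LYP-D3(BJ)/def2-SVP to ωB97X-D/6-311+G(d,p)//B3LYP-D3(BJ)/def2-SVP, in electronic energy in the gas phase, raises the barrier, counted from the separated molecules, by 6.1 kcal/mol.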